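Only hydrogen atoms sit on the two carbon ends of the ylide, and the alkyne carries a para-tolyl group on one carbon and a methyl group on the other: `[CH:8]#[N+:3][CH2-:2].Cc1ccc([C:7]#[C:9]C)cc1>>Cc1ccc([C:7]2=[C:9](C)[CH2:2][N:3]=[CH:8]2)cc1`. As drawn, from left to right, this step is a 1,3-dipolar cycloaddition of a nitrile ylide to an alkyne. In the ylide, C8 bears one hydrogen and is triply bonded to N3, which carries the formal positive charge; N3 is singly bonded to C2, a methylene end with the formal negative charge. In the alkyne, C7 bears the para-tolyl group, C9 bears the methyl group, and C7-C9 is the triple bond between them. Two new carbon-carbon bonds form: C8-C7 forms between the methine end of the ylide and the aryl-bearing alkyne carbon, and C2-C9 forms between the methylene end and the methyl-bearing alkyne carbon. The product, neutral as drawn, has a new five-membered ring of C7, C9, C2, N3 and C8, in which C7-C9 is drawn as a double bond and a carbon-nitrogen double bond joins N3 to C8. Both barriers are electronic energies in the gas phase, counted from the complex of the two partners, on geometries from B3LYP-D3(BJ)/def2-SVP. This step's barrier reads 16.4 kcal/mol at B3LYP/def2-SVP and 15.9 kcal/mol at B3LYP-D3(BJ)/def2-SVP, a move by -0.5 kcal/mol. Among the 42 steps of its class computed alike the median move is -1.7 kcal/mol; between -2.8 kcal/mol and -0.5 kcal/mol lie eight of ten: this step lies at the upper edge of that span. A next step of this class computed alike: its barrier at B3LYP/def2-SVP plus the class's median, give or take 1.2 kcal/mol, is what to expect at B3LYP-D3(BJ)/def2-SVP: it held in eight of ten or more of these steps. Left as it stands, this step's 16.4 kcal/mol at B3LYP/def2-SVP lies 0.5 kcal/mol from its barrier at B3LYP-D3(BJ)/def2-SVP; the class's median added gives a sum of 14.7 kcal/mol, 1.2 kcal/mol away: within the allowance; here the barrier at B3LYP/def2-SVP taken as it is lies nearer than the sum. This step is one of the 42 steps counted.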